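`CC(=O)O[C:4]1=[C:5](C)[CH2:7][N:8]=[N:3][CH2:1]1>>CC(=O)O[C:4]([C:5](C)=[CH2:7])=[CH2:1].[N:8]#[N:3]`

`CCOC(=O)[C:4]1=[C:5](C)[CH2:7][N:8]=[N:3][CH2:1]1>>CCOC(=O)[C:4]([C:5](C)=[CH2:7])=[CH2:1].[N:8]#[N:3]`

The pair shown is made of two reactions of a single class: each time, from left to right as drawn, a retro-Diels-Alder loss of dinitrogen from a 3,6-dihydropyridazine to a diene.

One group separates the two structures: where the acetoxy member has an acetoxy group on C4, the ethoxycarbonyl member has an ethoxycarbonyl group. The acetoxy group is joined to C4 through its oxygen, the ethoxycarbonyl group through its carbonyl carbon. On the left-hand side of each reaction stands a single six-membered ring, made up of C1, N3, N8, C7, C5 and C4. On the right-hand side stand two molecules: an open-chain diene and dinitrogen. The same bonds change in both members. C7-N8 breaks and C1-N3 breaks, which parts both nitrogen atoms from the carbon chain. C7-C5 rises to a double bond, and so does C4-C1. N3-N8 rises to a triple bond, and C5-C4 drops to a single bond. The changed group stands directly on C4, an atom whose bonds change, on both sides of each reaction. On the left-hand side, C1 of the breaking C1-N3 bond is one bond away from C4, and C7 of the breaking C7-N8 bond is two bonds away, through C5. On the right-hand side, C4 is an inner carbon of the diene, and C1 is the methylene end next to it.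

Gas phase and electronic energy are common to the four reaction energies; which member has the lower, that is the more negative, reaction energy is said only for differences above 1.0 kcal/mol; right-hand side less left-hand side, taken between the separate, relaxed molecules of the two sides: that is either member's reaction energy; reactants and products keep the structures optimised at B3LYP-D3(BJ)/def2-SVP, at whichever level their energy is computed.

At M06-2X/def2-TZVP, -36.4 kcal/mol is computed as the reaction energy of the acetoxy member, -33.1 kcal/mol as that of the ethoxycarbonyl member; the two differ by 3.3 kcal/mol, with the acetoxy member the lower.

The acetoxy member's reaction energy at ωB97M-V/def2-TZVP amounts to -35.6 kcal/mol, the ethoxycarbonyl member's to -31.8 kcal/mol: the acetoxy member is lower in reaction energy by 3.8 kcal/mol.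

The difference, the ethoxycarbonyl member's reaction energy less the acetoxy member's, is what a formal exchange would cost or give: the ethoxycarbonyl member's reaction forwards together with the acetoxy member's backwards.

The acetoxy member's reaction energy shifts by +0.8 kcal/mol between M06-2X/def2-TZVP and ωB97M-V/def2-TZVP; the ethoxycarbonyl member's shifts by +1.3 kcal/mol: the difference goes from +3.3 kcal/mol to +3.8 kcal/mol, a change of 0.5 kcal/mol.

For this class the count runs over 315 pairs, which draw on 253 reactions: signs aside, the median is 1.2 kcal/mol for a reaction energy's shift and 0.3 kcal/mol for a difference's change, and 0.6 kcal/mol bounds the change in eight pairs out of ten; 227 pairs can be ranked at M06-2X/def2-TZVP, and at ωB97M-V/def2-TZVP the ranking is unchanged in 211, reversed in none and lost, as too close, in 16; this pair was itself counted for the class.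

If a further pair from the class is to be judged, the difference at M06-2X/def2-TZVP is kept as the estimate at ωB97M-V/def2-TZVP, with 0.6 kcal/mol either way covering eight cases out of ten; the ranking is kept in 211 of 227 ranked pairs; one reaction energy alone shifts by 1.2 kcal/mol in the median, at least double the 0.3 kcal/mol of a difference; the 0.6 kcal/mol reflects how the differences scatter, not how accurate either level is.

Held against that rule, this pair's difference changes by 0.5 kcal/mol, within the rule's 0.6 kcal/mol; the ranking is the same both times: the acetoxy member lies lower at M06-2X/def2-TZVP and at ωB97M-V/def2-TZVP.

How often such an estimate holds was counted on some computed cases of the class; for further cases it may hold less often.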